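`[Ni:5](<-[C:2]1N(C(C)C)C=CN1C(C)C)([Cl:6])[CH2:4][CH2:1]c1ccc(N/N=C(\Cl)c2ccccc2)cc1Cl`

The drawing opens at a phenyl ring bonded to a carbon that bears chlorine and is doubly bonded to a nitrogen, and this nitrogen is bonded to another nitrogen, which completes the hydrazonoyl chloride tail and sits on a benzene ring. That ring carries a chlorine on the atom beside the one bonded to C1. From C1, which holds H1, the chain passes through C4 to the nickel atom Ni5: `[Ni:5](<-[C:2]1N(C(C)C)C=CN1C(C)C)([Cl:6])[CH2:4][CH2:1]c1ccc(N/N=C(\Cl)c2ccccc2)cc1Cl>>[NiH:5]<-1([Cl:6])(<-[CH2:4]=[CH:1]1c1c(Cl)cc(N/N=C(/c2ccccc2)Cl)cc1)<-[C:2]1N(C(C)C)C=CN1C(C)C`. The step is the loss of a beta hydrogen from a nickel alkyl to the metal. In the starting complex Ni5 carries a diisopropyl imidazolylidene carbene and chloride. Behind coordinates and energies stands the neural network potential OrbMol v2. In the drawing Ni5-H1 forms while C1-H1 breaks; C1 joins Ni5 as part of the bound alkene. The drawing leaves it out, but at the start H1 and C1 are already held by Ni5, an agostic contact. At the start C4 stands across Ni5 from C2, at the end the former H1 from Cl6; rearranged forms were not computed.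

The forecaster was given the structures, the type of step, the method and a remark on the start, and no number. The forecaster read the start as a nickel alkyl in which the C1-H1 bond already leaned into the open site, so that most of the cost of reaching the metal had been paid and only the stretching of a weakened bond and the transfer of H1 onto Ni5 remained, while C4 and C1 developed their double bond. It took C4 opposite the carbene carbon C2 as a strained pairing of two strong donors, one that the change relieved by turning the alkyl carbon into a weaker olefin donor, and it saw H1 entering the site opposite chloride, a weak partner for a strongly donating hydride, so both features pointed to a lower barrier. The aryl ring on C1 was judged to conjugate with the developing double bond and to stabilise partial positive charge at C1, a benefit that the ortho chlorine and ring twisting trimmed slightly and the para nitrogen helped a little. The hydrazonoyl chloride tail was thought too remote for anything beyond a mild electronic influence, and the isopropyl groups on the carbene too modest in bulk to interfere much. The forecaster reasoned that the short bonds and compact geometry of nickel made the hydrogen shift tight and left the agostic minimum fairly stabilised. The forecaster therefore settled on a small barrier and a late-leaning saddle point, with Ni5-H1 almost a formed hydride bond and slightly longer than its final value.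

How far has H1 travelled in the first minimum? At the start C1-H1 reads 1.23 Å, and Ni5-C1 is 2.10 Å at the start. How firmly does the metal take hold of the hydrogen? Ni5-H1 goes from 1.60 Å at the start to 1.45 Å at the saddle and to 1.44 Å at the end. For Ni5-H1 in the transition structure the guess was 1.47 Å, 0.02 Å too long. No length is given for C1-H1 at the saddle point, where the method is less certain. What happens in the carbon chain as the alkene takes shape? C4-C1 is 1.47 Å at the start, 1.40 Å in the transition state and 1.36 Å at the end, and Ni5-C4 runs from 1.89 Å at the start to 2.00 Å at the saddle point. Do the other ligands take part? At the start Ni5-C2 is 1.95 Å, at the transition state 1.91 Å, at the end 1.87 Å, and at the start Ni5-Cl6 is 2.18 Å, at the saddle point 2.23 Å, at the end 2.27 Å. What angle does H1 make with the carbene carbon? At the saddle point the angle C2-Ni5-H1 comes to 86°; it is 89° at the start and 79° at the end. OrbMol v2 aims to copy ωB97M-V/def2-TZVPD; a small network taught at this level on like steps corrected its electronic energies. The complex was taken as a singlet throughout. Counting starts at the first minimum, with gas-phase electronic energy. The step crosses a barrier that comes to 2.6 kcal/mol. A single starting conformer underlies the barrier. For the barrier the guess came to 6.5 kcal/mol, 3.9 kcal/mol too high. End minus start is -0.8 kcal/mol, too little to call one the lower. In one direction, forward or back, the barrier lies near the method's error. Zero-point energy is not part of the electronic energies, and a hydrogen moves in this step. Only this one step of the cycle was computed.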